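`C/[N+:2]([O-:3])=[CH:9]/C1CC1.COB(OC)[C:8]#[CH:7]`

Two bonds have to be made, C9-C7 and O3-C8, in the step `C/[N+:2]([O-:3])=[CH:9]/C1CC1.COB(OC)[C:8]#[CH:7]>>COB(OC)[C:8]1=[CH:7][C@@H:9](C2CC2)[N:2](C)[O:3]1`. In the same step, C9-N2 drops to a single bond and C7-C8 drops to a double bond. The step drawn here, read from left to right, is a 1,3-dipolar cycloaddition of a nitrone to an alkyne.

The nitrone `C/[N+:2]([O-:3])=[CH:9]/C1CC1` has C9 double-bonded to N2; C9 carries one hydrogen and a cyclopropyl ring, N2 carries a methyl group and the formal positive charge, and O3, bonded to N2, carries the formal negative charge. The alkyne `COB(OC)[C:8]#[CH:7]` has a triple bond between C7 and C8; C7 carries one hydrogen, and C8 carries a boron atom with two methoxy groups. The drawn product `COB(OC)[C:8]1=[CH:7][C@@H:9](C2CC2)[N:2](C)[O:3]1` contains a five-membered ring with one carbon-carbon double bond. Around that ring the atoms run O3, N2, C9, C7, C8 and back to O3, with the boron atom on C8 and the cyclopropyl ring on C9.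

The drawing leaves open how high the path climbs, where its summit lies and how the two new bonds share out their change. For the numbers that follow, unless something else is named, barriers are counted from the complex of the two partners and given in electronic energy, in the gas phase, at B3LYP-D3(BJ)/def2-SVP. Bond orders are Wiberg bond orders in the IAO basis and charges are IAO charges.

The pairs to watch are C9 with C7 and O3 with C8: once 4% of the stretch of the path in which the bonds change lies behind, the electronic energy at B3LYP-D3(BJ)/def2-SVP in the gas phase has come to 8.0 kcal/mol above the complex of the two partners; C9-C7 measures 2.51 Å (bond order 0.08), O3-C8 measures 2.57 Å (0.05). Where does the transition state lie? The transition state lies at 33% of the stretch of the path in which the bonds change. How high does it stand? The climb comes out as a 16.7 kcal/mol barrier in electronic energy above the complex of the two partners at B3LYP-D3(BJ)/def2-SVP in the gas phase, and as a 20.4 kcal/mol barrier in electronic energy above the complex of the two partners at ωB97M-V/def2-TZVP//B3LYP-D3(BJ)/def2-SVP in the gas phase. The path has a single stage. How far have the two forming bonds come at that point, by bond order? The two forming bonds have made 34% of their change in bond order at the transition state, on average: by that measure (under 40% early, over 60% late) it is early; where it lies on the way, in per cent of the stretch, is another measure. Which of C9-C7 and O3-C8 has come further there? At the transition state, O3-C8 is less advanced than C9-C7.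

Do the two bonds change at one moment, or one after the other? Along the path O3-C8 lags behind C9-C7. C9-C7 reaches half of its change at 35% of the stretch of the path in which the bonds change, and O3-C8 reaches half of its change at 63% of that stretch.

Then the pairs C9 with C7 and O3 with C8 are looked at once more: once 49% of the stretch of the path in which the bonds change lies behind, the electronic energy at B3LYP-D3(BJ)/def2-SVP in the gas phase has come to 12.6 kcal/mol above the complex of the two partners; C9-C7 measures 1.69 Å (bond order 0.76), O3-C8 measures 2.25 Å (0.38). From the point at 49% of that stretch the energy has 43.3 kcal/mol yet to fall to the minimum at the product end of the path. The whole step has a -30.7 kcal/mol reaction energy in electronic energy between the minima at the two ends of the path at B3LYP-D3(BJ)/def2-SVP in the gas phase.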